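`C=[C:9](/[N:6]=[N:8]/N)[C:7](C)=O`

C7-N8 has to form and C7-C9 has to break in the reaction `C=[C:9](/[N:6]=[N:8]/N)[C:7](C)=O>>C=[C:9]=[N:6][N:8](N)[C:7](C)=O`. A carbon-nitrogen bond forms, a carbon-carbon bond breaks, a carbon-nitrogen single bond becomes a double bond and a nitrogen-nitrogen double bond becomes a single bond: this step and the other members of its class, steps that start from one molecule, taken from a public data set and computed anew, share this pattern of bonds. The sorting looks at the changing bonds and at which of them share an atom, at nothing beyond in the molecule; the members hold up to 10 non-hydrogen atoms. The reactant `C=[C:9](/[N:6]=[N:8]/N)[C:7](C)=O` is one open-chain molecule. Its carbon C9 carries three groups: a terminal methylene group joined by a double bond, the nitrogen N6, and the carbonyl carbon C7 of an acetyl group. Beyond C9, C7 bears its methyl group and its oxygen. From N6 a double bond runs to N8, and N8 carries an amino group, which closes a chain of three nitrogen atoms. N6 bears nothing beyond C9 and N8. In the step, C7-C9 breaks and C7-N8 forms, which moves the acetyl group from C9 to N8. C9-N6 rises to a double bond, and N6-N8 drops to a single bond. At the saddle point the reacting atoms C7, C9, N6 and N8 form a ring of four atoms. New in the product `C=[C:9]=[N:6][N:8](N)[C:7](C)=O` is a cumulated chain: C9 stands doubly bonded to both the methylene carbon and N6, and N8 now bears N6, the amino group and the acetyl carbon C7. The two barriers are taken from the minimum at the reactant end of the path; one level serves throughout, B3LYP-D3(BJ)/def2-SVP in the gas phase, for geometries and harmonic frequencies too; in this class one molecule passes through the saddle point. Vibrations keep half a quantum each even at absolute zero: the zero-point energy; its change on the way to the saddle point goes into the barrier. With zero-point energy the barrier of this step reads 64.5 kcal/mol, in electronic energy 66.3 kcal/mol: they differ by the correction, -1.8 kcal/mol. Among 31 steps of this class the correction runs from -2.9 kcal/mol to -1.4 kcal/mol in four cases of five, with -2.1 kcal/mol as its median; the step told here lies inside that range. To estimate a further step of this class, take 2.1 kcal/mol off its electronic barrier and expect to be within 0.8 kcal/mol, as for at least four in five counted steps. For this step the median correction gives 64.2 kcal/mol, the computed barrier 64.5 kcal/mol: a gap of 0.3 kcal/mol, inside the margin.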